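How do I read this step, `C[N+:2](=[CH2:3])[N-:7]C(=O)C(F)(F)F.CO[C:4](C)=[CH2:1]>>CO[C@:4]1(C)[CH2:3][N:2](C)[N:7](C(=O)C(F)(F)F)[CH2:1]1`: which bonds change, and how high is its barrier?

Start with the bonds. Two have to form, C3-C4 and N7-C1, and the two drawn double bonds C3-N2 and C4-C1 each drop to a single bond.

The step drawn here, read from left to right, is a 1,3-dipolar cycloaddition of an azomethine imine to an alkene.

Now take the partners one at a time. The left-hand molecule, `[CH2:3]=[N+:2](C)[N-:7]C(=O)C(F)(F)F`, has a chain of three reacting atoms: C3, N2 and N7. C3 is a methylene end, joined by a double bond to N2. N2 carries the formal positive charge and a methyl group, and a single bond links it to N7. N7 carries the formal negative charge and a trifluoroacetyl group, bonded to the nitrogen through its carbonyl carbon. The two ends of this chain are C3 and N7.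

The right-hand molecule, `[CH2:1]=[C:4](C)OC`, is an alkene with two different ends. C1 is a methylene end with two hydrogens. C4 bears a methoxy group through its oxygen and a methyl group, and it has no hydrogen. In the drawing, the methylene end C3 pairs with the substituted carbon C4, and N7 pairs with the methylene end C1.

The product, `CO[C@:4]1(C)[CH2:3][N:2](C)[N:7](C(=O)C(F)(F)F)[CH2:1]1`, has a new five-membered ring of three carbons and two adjacent nitrogens. The formal charges on N2 and N7 are gone. C4 is now a stereocentre, drawn with one definite configuration, bearing the methoxy group, the methyl group and two ring carbons.

The two barriers are taken from the separated molecules; one level serves throughout, B3LYP-D3(BJ)/def2-SVP, for geometries and harmonic frequencies too; free energies are for ideal gases at 1 atm each, 298.15 K; in this class two molecules meet at the saddle point. From electronic to Gibbs free energy a barrier adds three changes: zero-point energy, thermal enthalpy, and entropy times minus the temperature. For this step the calculation gives 13.0 kcal/mol in electronic energy and 28.2 kcal/mol in free energy: its correction is +15.2 kcal/mol. +14.7 kcal/mol is the entropy term by itself: where two molecules moved and turned freely, one unit does so at the saddle point, and the rest has become vibration. 101 of this class's steps give a median correction of +14.6 kcal/mol; their middle four fifths span +13.8 kcal/mol to +15.4 kcal/mol; the step told here lies inside that range. A margin of 0.8 kcal/mol around the electronic barrier plus 14.6 kcal/mol took in at least four in five of these steps: keep it for a further step. The rule's answer for this step is 27.6 kcal/mol, the calculated barrier 28.2 kcal/mol; they part by 0.6 kcal/mol: inside the margin. With the geometries unchanged, a better level, ωB97M-V/def2-TZVP, gives this step an electronic barrier of 20.0 kcal/mol.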